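Student: my notes quote several barriers for one saddle point of this rearrangement; what does each of them stand for?

Tutor: Start with the molecule, `CO[C:9]([O:3][C@@H:7](OC(C)C)[CH:2]=[CH2:1])=[CH2:6]`. C9 carries a methoxy group, the methylene end C6 and the oxygen O3. O3 is bonded to C7, and C7 bears an isopropoxy group and the vinyl unit made of C2 and C1. On the way to `CO[C:9](=[O:3])[CH2:6][CH2:1]/[CH:2]=[CH:7]/OC(C)C` the bond C6-C1 forms and O3-C7 breaks. C9-O3 rises to a double bond and C7-C2 rises to a double bond, while C6-C9 drops to a single bond and C2-C1 drops to a single bond. At the transition state the reacting atoms form a ring of six atoms in a chair shape.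

Before any number, here is what somebody with only the drawings thought. The forecaster reasoned that the methoxy group on C9 would steady the positive charge growing there. It reasoned that the isopropoxy group on C7 would do likewise at the end where the oxygen leaves. Both effects should make the climb easier than in an unsubstituted allyl vinyl ether. The forecaster argued that turning a ketene acetal into a methyl ester would release a great deal of energy, and that the enol ether in the product should add to this.

A convention comes next: energies are given in electronic energy at ωB97M-V/def2-TZVP//B3LYP-D3(BJ)/def2-SVP in the gas phase, unless something else is named, and a barrier is counted from the reactant at its lowest located minimum. For this chair saddle point the calculation gives a barrier in electronic energy above the reactant at its lowest located minimum at ωB97M-V/def2-TZVP//B3LYP-D3(BJ)/def2-SVP in the gas phase that comes to 19.9 kcal/mol. The blind forecast of 22.0 kcal/mol for the barrier in electronic energy above the reactant at its lowest located minimum at ωB97M-V/def2-TZVP//B3LYP-D3(BJ)/def2-SVP in the gas phase was 2.1 kcal/mol too high. Between the two sides lies a reaction energy of -35.1 kcal/mol in electronic energy between the separate, relaxed molecules of the two sides at ωB97M-V/def2-TZVP//B3LYP-D3(BJ)/def2-SVP in the gas phase. On that quantity, the blind forecast of -27.0 kcal/mol for the reaction energy in electronic energy between the separate, relaxed molecules of the two sides at ωB97M-V/def2-TZVP//B3LYP-D3(BJ)/def2-SVP in the gas phase was 8.1 kcal/mol too high.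

Now change the kind of energy. Zero-point energy is the vibrational energy that a molecule keeps even in its lowest vibrational state. With it included one finds a barrier in electronic energy with zero-point energy above the reactant at its lowest located minimum at ωB97M-V/def2-TZVP//B3LYP-D3(BJ)/def2-SVP in the gas phase that comes to 18.8 kcal/mol. The thermal terms then lead to a barrier in enthalpy above the reactant at its lowest located minimum at ωB97M-V/def2-TZVP//B3LYP-D3(BJ)/def2-SVP in the gas phase that comes to 18.5 kcal/mol. The next kind is a barrier in free energy (harmonic, 1 atm) above the reactant at its lowest located minimum at ωB97M-V/def2-TZVP//B3LYP-D3(BJ)/def2-SVP in the gas phase that comes to 20.1 kcal/mol. Treating the soft vibrations differently yields a barrier in free energy (low modes after Grimme, 1 atm) above the reactant at its lowest located minimum at ωB97M-V/def2-TZVP//B3LYP-D3(BJ)/def2-SVP in the gas phase that comes to 19.3 kcal/mol. The other standard state leaves a barrier in free energy (low modes after Grimme, 1 M) above the reactant at its lowest located minimum at ωB97M-V/def2-TZVP//B3LYP-D3(BJ)/def2-SVP in the gas phase that comes to 19.3 kcal/mol.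

Finally, the method itself can be exchanged: keeping the structures of the saddle point and of the minima on both sides as B3LYP-D3(BJ)/def2-SVP gave them, the barrier in electronic energy above the reactant at its lowest located minimum in the gas phase is 13.9 kcal/mol at B3LYP-D3(BJ)/def2-SVP, 20.3 kcal/mol at M06-2X/6-311+G(d,p), 20.8 kcal/mol at M06-2X/def2-TZVP, 16.9 kcal/mol at PBE0-D3(BJ)/def2-SVP and 19.9 kcal/mol at ωB97M-V/def2-TZVP. Against the method of the geometry, in electronic energy in the gas phase, the change from B3LYP-D3(BJ)/def2-SVP to PBE0-D3(BJ)/def2-SVP//B3LYP-D3(BJ)/def2-SVP raises the barrier, counted from the reactant at its lowest located minimum, by 3.0 kcal/mol. Likewise, in electronic energy in the gas phase, the change from B3LYP-D3(BJ)/def2-SVP to M06-2X/6-311+G(d,p)//B3LYP-D3(BJ)/def2-SVP raises the barrier, counted from the reactant at its lowest located minimum, by 6.4 kcal/mol. And in electronic energy in the gas phase, the change from B3LYP-D3(BJ)/def2-SVP to M06-2X/def2-TZVP//B3LYP-D3(BJ)/def2-SVP raises the barrier, counted from the reactant at its lowest located minimum, by 6.8 kcal/mol.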